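The methoxymethyl member is `C/[N+:8]([CH2-:5])=[CH:9]\C#N.COC[C:4]#[CH:7]>>COC[C:4]1=[CH:7][C@@H:9](C#N)[N:8](C)[CH2:5]1`, and the trifluoromethyl member is `C/[N+:8]([CH2-:5])=[CH:9]\C#N.FC(F)(F)[C:4]#[CH:7]>>C[N:8]1[CH2:5][C:4](C(F)(F)F)=[CH:7][C@H:9]1C#N`.

One class holds both reactions shown: taken from left to right as drawn, either one is a 1,3-dipolar cycloaddition of an azomethine ylide to an alkyne.

One group separates the two members: C4 of the alkyne carries a methoxymethyl group in the methoxymethyl member and a trifluoromethyl group in the trifluoromethyl member. On the left-hand side of each reaction stand two molecules. One is the azomethine ylide common to both members, an open chain in which C5, a methylene end with a formal negative charge, is bonded to N8. N8 bears a methyl group and a formal positive charge and is double-bonded to C9, which carries a cyano group. The other molecule is the terminal alkyne, with a triple bond between C4 and C7 and a hydrogen on C7. On the right-hand side stands one molecule, a five-membered ring with one nitrogen and no formal charges. Two bonds form in each member: C9-C7 and C5-C4. The bond C7-C4 is triple on the left-hand side and double on the right-hand side, and the carbon-nitrogen double bond of the ylide is a single bond there. The changed group is attached directly to C4, an atom whose bonds change, on both sides: on the left-hand side at the end of the triple bond, on the right-hand side on the ring carbon bonded to C5 and double-bonded to C7.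

The level B3LYP-D3(BJ)/def2-SVP and the gas phase are common to the four reaction energies; lower means further towards the negative; at 1.0 kcal/mol or less apart, two reaction energies are too close to call; reactants and products keep the structures optimised at B3LYP-D3(BJ)/def2-SVP, where their harmonic frequencies are computed as well; a reaction energy is, for both members, the difference between the separate, relaxed molecules of the two sides, left-hand side subtracted from right-hand side; free energy is meant at 298.15 K, with each molecule as an ideal gas at 1 atm; both reactions join two molecules into one; the entropy lost with the free motion of two molecules enters only the free energy, with a plus sign.

The reaction energies in electronic energy are -75.1 kcal/mol (the methoxymethyl member) and -79.6 kcal/mol (the trifluoromethyl member): the trifluoromethyl member is lower in reaction energy by 4.5 kcal/mol.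

In free energy the reaction energy of the methoxymethyl member is -57.1 kcal/mol and that of the trifluoromethyl member -62.3 kcal/mol, so that the trifluoromethyl member lies 5.2 kcal/mol lower.

On paper, the trifluoromethyl member's reaction forwards and the methoxymethyl member's backwards add up to an exchange, whose energy is the trifluoromethyl member's reaction energy less the methoxymethyl member's.

From electronic energy to free energy, +18.0 kcal/mol is the shift of the methoxymethyl member's reaction energy and +17.3 kcal/mol that of the trifluoromethyl member's; the difference between the two changes by 0.7 kcal/mol, from -4.5 kcal/mol to -5.2 kcal/mol.

Within the class (545 counted pairs from 374 reactions), this change of the kind of energy shifts a reaction energy by 17.7 kcal/mol and the difference within a pair by 0.7 kcal/mol, median sizes; in eight pairs out of ten the difference changes by at most 1.6 kcal/mol; ranking is possible in electronic energy for 468 pairs: in free energy the ranking comes out the same in 429, opposite in none, too close to call in 39; this pair is part of that count.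

For one more pair from the class, carry the difference in electronic energy over unchanged; eight times out of ten the difference in free energy lies within 1.6 kcal/mol of that; the ranking is kept in 429 of 468 ranked pairs; single reaction energies are shifted at least twice as much, 17.7 kcal/mol against 0.7 kcal/mol in the median; whether the harmonic treatment is right in itself, these counts do not say.

This pair: a change of 0.7 kcal/mol in the difference, within the 1.6 kcal/mol that covers eight pairs in ten; in electronic energy as in free energy, the lower reaction energy belongs to the trifluoromethyl member.

How often such an estimate holds was counted on some computed cases of the class; for further cases it may hold less often.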